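The forecaster saw the structures, the bonds that change, the level, the medium and the question; it saw no number from the calculation. The step as drawn is `C[C:6]1=[C:7](c2ccc(Cl)cc2)[CH2:1]O[CH2:8]1>>C[c:6]1[c:7](-c2ccc(Cl)cc2)[cH:1]o[cH:8]1.[H][H]`. As drawn, from left to right, this step is a loss of dihydrogen from a five-membered ring (a 1,4-elimination across the ring).

The ring holds five atoms: C1, the oxygen, C8, C6 and C7. C1 and C8 sit on either side of the oxygen, and each carries one of the departing hydrogens, H1 on C1 and H8 on C8. C6 bears the methyl group and C7 bears the chlorophenyl group, with the ring double bond between them. H1-C1 and C8-H8 break, and H1-H8 forms. In the product ring, C1-C7 and C6-C8 gain double-bond character, and C7-C6 drops to a single bond.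

The forecaster reasoned that the two hydrogens would leave in one concerted move. It reasoned that both carbon-hydrogen bonds would have to stretch a good deal before the new bond between the hydrogens was well formed. The forecaster argued that the payback from the finished ring would come only after that, and that this cost would govern the barrier. The forecaster judged that the methyl and chlorophenyl groups would matter only modestly. The forecaster thought that the ring oxygen would weaken the neighbouring carbon-hydrogen bonds a little through lone-pair donation, and that this would ease the step somewhat. It expected C8-H8 to be clearly stretched at the saddle point, and it expected H1-H8 to stand short of a formed bond. The forecaster concluded that the breaking and forming bonds should each have come to about the middle, and that the transition state should be central.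

Now to the optimised structures. The transition state has a single imaginary frequency of 1576i cm-1, and of the stretching of the three forming and breaking bonds in the imaginary mode, H1-H8 makes up 52%. The reactant starts with C8-H8 at 1.11 Å at the reactant end of the path. The calculation gives C8-H8 at 1.52 Å at the transition state; the forecast of 1.45 Å for C8-H8 was 0.07 Å too short, which counts as a hit. The other breaking bond starts with H1-C1 at 1.11 Å at the reactant end of the path, and the saddle region has H1-C1 at 1.50 Å at the transition state. H1-C1 at the transition state, 1.50 Å, and C8-H8, 1.52 Å, are about the same. The path ends with H1-H8 at 0.76 Å at the product end of the path, and the transition state has H1-H8 at 1.05 Å at the transition state. The forecast of 1.05 Å for H1-H8 was exactly right, which counts as a hit.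

Distances tell one part of the story, and electron counts tell another. Here, by bond order is meant the Wiberg bond order in the IAO basis, by charge the IAO charge, at B3LYP-D3(BJ)/def2-SVP. The transition state has a bond order of 0.43 for H1-H8 at the transition state, a bond order of 0.46 for H1-C1 and a bond order of 0.45 for C8-H8. The bond order of H1-C1 at the transition state, 0.46, and that of C8-H8, 0.45, are about the same. Around the ring, the structure shows a bond order of 1.21 for C1-C7 at the transition state, a bond order of 1.23 for C6-C8 and a bond order of 1.51 for C7-C6. The departing hydrogens begin with H1 with a charge of 0.11 e at the reactant end of the path and H8 with a charge of 0.12 e. The transition state has H1 with a charge of 0.00 e at the transition state and H8 with a charge of 0.00 e.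

How far has each bond come? H1-H8 has made 43% of its change in bond order; H1-C1 has made 50% of its change in bond order. C8-H8 has made 51% of its change in bond order. At the transition state, C8-H8 and H1-C1 are about equally far along, and along the path C8-H8 and H1-C1 change together. Along the path the bonds change in one stage. The three forming and breaking bonds have made 48% of their change in bond order on average at the transition state. As to where the transition state stands on the path, the blind forecast that the transition state would be central holds: the transition state is central.

Energy comes at the end of this reading, and energies are given in electronic energy at ωB97M-V/def2-TZVP//B3LYP-D3(BJ)/def2-SVP in the gas phase, unless something else is named, and a barrier is counted from the reactant at its lowest located minimum. Across the whole step the calculation has a 15.7 kcal/mol reaction energy in electronic energy between the separate, relaxed molecules of the two sides at ωB97M-V/def2-TZVP//B3LYP-D3(BJ)/def2-SVP in the gas phase. For the climb itself, the calculation gives a 54.1 kcal/mol barrier in electronic energy above the reactant at its lowest located minimum at ωB97M-V/def2-TZVP//B3LYP-D3(BJ)/def2-SVP in the gas phase. The blind forecast of 52.0 kcal/mol for the barrier in electronic energy above the reactant at its lowest located minimum at ωB97M-V/def2-TZVP//B3LYP-D3(BJ)/def2-SVP in the gas phase was 2.1 kcal/mol too low.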